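Each of the two adjacent nitrogens of the reactant carries a methyl group, and the chain continues from one of them through a methylene group to an aldehyde carbon: `C[NH:2][N:6](C)[CH2:8][CH:3]=O>>C[N:6]=[CH2:8].C[NH:2][CH:3]=O`. A carbon-nitrogen bond forms, a carbon-carbon bond breaks, a nitrogen-nitrogen bond breaks and a carbon-nitrogen single bond becomes a double bond: this step and the other members of its class, steps that start from one molecule, taken from a public data set and computed anew, share this pattern of bonds. The sorting looks at the changing bonds and at which of them share an atom, at nothing beyond in the molecule; the members hold up to 9 non-hydrogen atoms. N2 stands at the end of the chain, bears a hydrogen beside its methyl group and is bonded to N6. N6 is bonded to the methylene carbon C8, and C8 is bonded to C3, which holds the aldehyde oxygen and one hydrogen. In the reactant, N2 and C3 are separated by N6 and C8. In the step, N2-C3 forms, C8-C3 breaks, N6-N2 breaks and C8-N6 rises to a double bond. The atoms N2, N6, C8 and C3 make up the ring of four reacting atoms at the saddle point. The products are two separate molecules: in one, C3 is the carbonyl carbon of an amide with N2 as its nitrogen; in the other, N6 and C8 form an imine with a methylene end at C8. In this class one molecule passes through the saddle point; level, geometries and harmonic frequencies: B3LYP-D3(BJ)/def2-SVP, gas phase; both barriers count from the minimum at the reactant end of the path. Zero-point energy is what a molecule's vibrations keep at absolute zero; a barrier takes in its change from starting point to saddle point. This step has an electronic barrier of 54.5 kcal/mol; with zero-point energy it stands at 52.7 kcal/mol: a correction of -1.8 kcal/mol. Counted over 55 of the class's steps, the correction has a median of -3.0 kcal/mol; the middle four fifths reach from -3.9 kcal/mol to -1.9 kcal/mol; the step told here lies over that range. To estimate a further step of this class, take 3.0 kcal/mol off its electronic barrier and expect to be within 1.1 kcal/mol, as for at least four in five counted steps. Here: 54.5 kcal/mol less 3.0 kcal/mol leaves 51.5 kcal/mol, against 52.7 kcal/mol computed: 1.2 kcal/mol apart, outside the margin.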